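I have to make two bonds in `C[N:4]=[N+:7]=[N-:6].Fc1cc(F)cc([C:5]#[N:3])c1>>C[n:4]1[n:7][n:6][n:3][c:5]1-c1cc(F)cc(F)c1`: N4-C5 and N6-N3. Nothing is drawn as broken. N4, N7 and N6 stay linked as a chain, and C5 stays joined to N3. N4 carries the methyl group. N7 holds the formal plus charge and N6 the formal minus charge. C5 is bonded to a benzene ring with two fluorines. With N4 joined to C5 and N6 joined to N3, the chain and the cyano group close a ring of five atoms.

The step drawn here, read from left to right, is a 1,3-dipolar cycloaddition of an organic azide to a cyano group.

Now I want the height of the saddle point between these two ends. That height is open in several ways. From which starting point do I count it? How far apart do the possible starting points lie? What happens to the number when I keep the geometries and change the level?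

I fix my convention now: what follows is electronic energy at ωB97M-V/def2-TZVP on geometries from B3LYP-D3(BJ)/def2-SVP in the gas phase, with each barrier counted from the separated molecules, wherever nothing else is named. The calculation finds a 24.2 kcal/mol barrier at ωB97M-V/def2-TZVP//B3LYP-D3(BJ)/def2-SVP in the gas phase, in electronic energy, above the separated molecules.

I turn to the starting point. The two molecules can also lie together as a complex, and that complex is a minimum at the reactant end of the path. The same saddle point carries a 29.4 kcal/mol barrier at ωB97M-V/def2-TZVP//B3LYP-D3(BJ)/def2-SVP in the gas phase, in electronic energy, above the complex of the two partners. I also want the gap between the two zeros at the level of the geometries. Counted from the complex of the two partners the barrier in electronic energy at B3LYP-D3(BJ)/def2-SVP in the gas phase is 7.1 kcal/mol higher than counted from the separated molecules. One caution: in a basis of this size each partner borrows the other's basis functions once the two are close, which lowers the complex and the transition state by a few kcal/mol against the separated molecules (basis-set superposition).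

That settles my count of the zeros. Next I hold the structures fixed and change the level. The barrier in electronic energy above the separated molecules in the gas phase, always with the saddle point and the minima on both sides as optimised at B3LYP-D3(BJ)/def2-SVP, comes to 19.6 kcal/mol at B3LYP-D3(BJ)/def2-SVP, 23.9 kcal/mol at B3LYP-D3(BJ)/def2-TZVP, 24.5 kcal/mol at M06-2X/6-311+G(d,p) and 24.2 kcal/mol at ωB97M-V/def2-TZVP.

I take each shift against the level of the geometries, one at a time. Set against B3LYP-D3(BJ)/def2-SVP, B3LYP-D3(BJ)/def2-TZVP//B3LYP-D3(BJ)/def2-SVP raises the barrier, counted from the separated molecules, by 4.3 kcal/mol; both barriers are in electronic energy in the gas phase. I make one more comparison on the same structures. Set against B3LYP-D3(BJ)/def2-SVP, M06-2X/6-311+G(d,p)//B3LYP-D3(BJ)/def2-SVP raises the barrier, counted from the separated molecules, by 4.9 kcal/mol; both barriers are in electronic energy in the gas phase.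

Where does the path end? It ends at `C[n:4]1[n:7][n:6][n:3][c:5]1-c1cc(F)cc(F)c1`, with the methyl group on N4 and the ring with two fluorines on C5. I now weigh that end against the start.

The step has a -26.5 kcal/mol reaction energy at B3LYP-D3(BJ)/def2-SVP in the gas phase, in electronic energy, between the minima at the two ends of the path. The step has a -29.7 kcal/mol reaction energy at ωB97M-V/def2-TZVP//B3LYP-D3(BJ)/def2-SVP in the gas phase, in electronic energy, between the minima at the two ends of the path.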